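What barrier and what transition state belong to the step `O=C1CC[N+:1](=[CH2:4])[N-:5]1.C[C:3]#[C:9]Br>>C[C:3]1=[C:9](Br)[CH2:4][N:1]2CCC(=O)[N:5]21`?

On seeing the structures, the forecaster thought that the anionic N5 would be the strongest donor end and would attack C3.

As drawn, from left to right, this step is a 1,3-dipolar cycloaddition of an azomethine imine to an alkyne. Partner A is `[CH2:4]=[N+:1]1CCC(=O)[N-:5]1`, which bears N1, C4 and N5, and partner B is `C[C:3]#[C:9]Br`, which bears C3 and C9.

In the drawing, C4 is the methylene carbon double-bonded to the cationic N1, and N5 is the anionic ring nitrogen joined to N1 and to the carbonyl carbon. C3 carries the methyl group and C9 carries the bromine. The drawn change is plain: C4-C9 and N5-C3 form, C4-N1 drops to a single bond, and the triple bond C9-C3 appears as a double bond in the product. The product holds two five-membered rings that share the bond between the two nitrogens.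

The forecaster reasoned that the bromine would leave C3 somewhat electron-poor through its weak inductive pull. It thought that the methyl group on C3 would push the other way. The forecaster argued that C4 would be the electrophilic end and would pair with C9. It reasoned that this carbon-carbon bond should develop later along the coordinate because the bromine on C9 and the ring on C4 would load both partners. Therefore the forecaster expected N5-C3 to be noticeably more advanced than C4-C9 at the transition state, with the shorter distance of the two.

The forecaster reasoned that a stabilised dipole and an alkyne with only mild activation would keep the step from being very fast. It expected the cyclic dipole to be locked in a reactive geometry, and it judged that this would ease the climb from the complex of the two partners. The forecaster thought that the ring closure would release much energy and that the bonds would be only partly formed. It concluded that the transition state would be central.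

In the calculation, along the path the bonds change in one stage. The saddle point has a single imaginary frequency of 353i cm-1. In that mode, C4-C9 makes up 82% of the stretching of the two forming bonds in the imaginary mode, and N5-C3 makes up 18% of the stretching of the two forming bonds in the imaginary mode.

For the carbon-carbon contact, the optimised structure has a C4-C9 distance of 2.18 Å at the transition state, and the forecast of 2.30 Å for C4-C9 was 0.12 Å too long, which counts as a hit. The nitrogen-carbon contact in the same structure shows an N5-C3 distance of 2.44 Å. The forecast of 2.15 Å for N5-C3 was 0.29 Å too short. The path ends with a C4-C9 distance of 1.51 Å at the product end of the path and an N5-C3 distance of 1.40 Å.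

Turning to energies, here the level is ωB97M-V/def2-TZVP//B3LYP-D3(BJ)/def2-SVP in the gas phase, energies are told in free energy (low modes after Grimme, 1 atm) and a barrier is measured from the complex of the two partners, save where something else is named. Deforming the two partners to their shapes at the saddle point has its price. The electronic distortion energy of partner B at B3LYP-D3(BJ)/def2-SVP in the gas phase, 11.6 kcal/mol, is larger than that of partner A, 9.7 kcal/mol. Against this cost stands an electronic interaction energy of -17.4 kcal/mol between the two distorted partners at the transition state at B3LYP-D3(BJ)/def2-SVP in the gas phase. A first height for the step is a 3.8 kcal/mol barrier in electronic energy above the separated molecules at B3LYP-D3(BJ)/def2-SVP in the gas phase. Next comes an 18.1 kcal/mol barrier in free energy (low modes after Grimme, 1 atm) above the complex of the two partners at ωB97M-V/def2-TZVP//B3LYP-D3(BJ)/def2-SVP in the gas phase. The blind forecast of 20.0 kcal/mol for the barrier in free energy (low modes after Grimme, 1 atm) above the complex of the two partners at ωB97M-V/def2-TZVP//B3LYP-D3(BJ)/def2-SVP in the gas phase was 1.9 kcal/mol too high, which counts as a hit. Past the saddle point comes a reaction energy that comes to -51.3 kcal/mol in free energy (low modes after Grimme, 1 atm) between the minima at the two ends of the path at ωB97M-V/def2-TZVP//B3LYP-D3(BJ)/def2-SVP in the gas phase.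

What remains is the look of the transition state. By bond order is meant the Wiberg bond order in the IAO basis, by charge the IAO charge, at B3LYP-D3(BJ)/def2-SVP. The forming bonds stand at a bond order of 0.32 for C4-C9 at the transition state and a bond order of 0.19 for N5-C3. The bonds already present in the partners stand at a bond order of 1.42 for C4-N1 and a bond order of 2.45 for C9-C3. Charge has moved between the partners: partner A has given up 0.05 e of charge at the transition state, and partner B has taken up 0.05 e of charge at the transition state. C4-C9 has covered 32% of the way to its product bond order at the transition state, and N5-C3 has covered 18% of the way to its product bond order. The forecast that N5-C3 would be the more advanced and the shorter of the two does not hold. On average the two forming bonds stand at 25% of their change in bond order. The blind forecast that the transition state would be central does not hold: the transition state is early.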